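Here is the step on the board today: `COC(=O)c1ccc([C@@H:5]([CH:7]=[CH2:9])[O:1][C:6]#[N:2])cc1>>COC(=O)c1ccc(/[CH:5]=[CH:7]\[CH2:9][N:2]=[C:6]=[O:1])cc1`. Which bonds have to be made and broken? N2-C9 is the new bond, and O1-C5 is lost. The step drawn here, read from left to right, is a [3,3]-sigmatropic rearrangement of an allylic cyanate or thiocyanate to an isocyanate or isothiocyanate.

What do you have on the left? An allylic cyanate. Start at C5: this carbon carries one hydrogen, O1, a vinyl group made up of C7 and C9, and a benzene ring, and that ring has a methyl ester group para to C5. C5 is a stereocentre, drawn with one definite configuration. O1 is joined to C6, and C6 is joined to N2 by a triple bond, which makes up the cyano group. C9 is the open end of the vinyl group, a methylene carbon with two hydrogens and no heteroatom on it.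

And on the right? An isocyanate. C9 is still a carbon with two hydrogens, and it now carries N2. N2 is double-bonded to C6, and C6 is double-bonded to O1, so C6 stands between two double bonds. What about the bonds that keep their atoms? C6-O1 rises to a double bond. N2-C6, a triple bond on the left, is a double bond on the right. C5-C7 rises to a double bond, and C7-C9 drops to a single bond. Where does that leave C5? It bears its hydrogen and the ring, it is doubly bonded to C7, and it is a stereocentre no longer. The new double bond is drawn with the ring on C5 and the methylene carbon C9 on the same side.

The energies are electronic, in the gas phase; one set of geometries, optimised at B3LYP-D3(BJ)/def2-SVP, serves both levels; by reaction energy is meant the difference between the reactant and the product, each at its lowest located minimum. For this step the calculation gives a reaction energy of -33.5 kcal/mol at B3LYP-D3(BJ)/def2-SVP and of -27.6 kcal/mol at ωB97M-V/def2-TZVP, a shift of +5.9 kcal/mol. In this class, with 378 steps counted, shifts run from +2.3 kcal/mol to +8.8 kcal/mol in eight cases of ten, with a median of +5.6 kcal/mol; among those counted, this step lies inside that span. For a further step in this class, its reaction energy at B3LYP-D3(BJ)/def2-SVP plus 5.6 kcal/mol stands for the one at ωB97M-V/def2-TZVP, with a margin of 3.3 kcal/mol, as far as that span reaches from the median; what the margin covers is the shift's spread among the counted steps, not the error of either level. Worked on this step, -33.5 kcal/mol plus 5.6 kcal/mol makes -27.9 kcal/mol; the value computed at ωB97M-V/def2-TZVP is -27.6 kcal/mol, a gap of 0.3 kcal/mol, inside the margin.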